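Student: For the step `C[N+:7](=[CH2:9])[CH-:8]/[CH:2]=[C:6](/C#N)[CH3:1]>>C[N:7]([CH3:9])/[CH:8]=[CH:2]\[C:6](C#N)=[CH2:1]`, how high is the barrier, and how far does that number differ from one level of theory to the next?

Tutor: Start with the bonds. H1-C9 has to form, and H1-C1 has to break. So H1 leaves C1, the methyl carbon on C6, and ends up on C9, the methylene carbon on N7. C6 also carries the cyano group and is doubly bonded to C2; C2 is joined to C8, and C8 to N7. As drawn, N7 has a positive formal charge and C8 a negative one, and the product has neither. The remaining bonds along that chain are redrawn as well: C1-C6 rises to a double bond, C2-C8 rises to a double bond, C6-C2 drops to a single bond, and N7-C9 drops to a single bond. In the product, N7 carries two methyl groups, and C9 is the carbon of the new one.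

The step drawn here, read from left to right, is a [1,6] shift of hydrogen from a methyl group, cis to the dipole on the far carbon of the vinyl group, to the methylene end of a vinyl azomethine ylide, giving an N-methyl-1-aminodiene.

The saddle point and the minima on both sides were optimised at B3LYP-D3(BJ)/def2-SVP. Every other level named below is a single-point calculation on those geometries. What does another basis set do to the barrier? What does another functional do? And how high is the barrier at each level?

One convention before any number: unless something else is named, an energy here is an electronic energy at B3LYP-D3(BJ)/def2-SVP in the gas phase and a barrier is counted from the minimum at the reactant end of the path.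

Take the shifts in turn. With the basis set as the one change, from B3LYP-D3(BJ)/def2-SVP to B3LYP-D3(BJ)/def2-TZVP//B3LYP-D3(BJ)/def2-SVP the barrier, counted from the minimum at the reactant end of the path, rises by 1.9 kcal/mol; both barriers are in electronic energy in the gas phase. With a different functional on that same basis set, from B3LYP-D3(BJ)/def2-SVP to M06-2X/def2-TZVP//B3LYP-D3(BJ)/def2-SVP the barrier, counted from the minimum at the reactant end of the path, rises by 2.3 kcal/mol; both barriers are in electronic energy in the gas phase. With a different functional and a different basis set, from B3LYP-D3(BJ)/def2-SVP to ωB97X-D/6-311+G(d,p)//B3LYP-D3(BJ)/def2-SVP the barrier, counted from the minimum at the reactant end of the path, rises by 1.1 kcal/mol; both barriers are in electronic energy in the gas phase.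

Now the barriers themselves, in the same order. The passage of H1 from C1 to C9 starts from a 4.4 kcal/mol barrier in electronic energy above the minimum at the reactant end of the path at B3LYP-D3(BJ)/def2-SVP in the gas phase. With the new basis set, the calculation has a 6.3 kcal/mol barrier in electronic energy above the minimum at the reactant end of the path at B3LYP-D3(BJ)/def2-TZVP//B3LYP-D3(BJ)/def2-SVP in the gas phase. Next comes a 6.7 kcal/mol barrier in electronic energy above the minimum at the reactant end of the path at M06-2X/def2-TZVP//B3LYP-D3(BJ)/def2-SVP in the gas phase. The last of the four is a 5.5 kcal/mol barrier in electronic energy above the minimum at the reactant end of the path at ωB97X-D/6-311+G(d,p)//B3LYP-D3(BJ)/def2-SVP in the gas phase.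

What about the two ends of the path, the charged drawing on the left and the neutral diene on the right? The step has a -16.6 kcal/mol reaction energy in electronic energy between the minima at the two ends of the path at B3LYP-D3(BJ)/def2-SVP in the gas phase. Next comes a -16.2 kcal/mol reaction energy in electronic energy between the minima at the two ends of the path at B3LYP-D3(BJ)/def2-TZVP//B3LYP-D3(BJ)/def2-SVP in the gas phase. The third entry is a -19.4 kcal/mol reaction energy in electronic energy between the minima at the two ends of the path at M06-2X/def2-TZVP//B3LYP-D3(BJ)/def2-SVP in the gas phase. The last of the four is a -20.1 kcal/mol reaction energy in electronic energy between the minima at the two ends of the path at ωB97X-D/6-311+G(d,p)//B3LYP-D3(BJ)/def2-SVP in the gas phase.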